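In `N[c:8]1[nH][cH:1][cH:9][cH:7]1>>N[C@:8]12N[C@H:1]1[CH:9]=[CH:7]2`, an amino group sits on C8, one of the two ring carbons bonded to the ring nitrogen of the aminopyrrole; C1, the other carbon bonded to that nitrogen, bears a hydrogen, and the nitrogen bears a hydrogen of its own. A carbon-carbon bond forms, an aromatic carbon-carbon bond becomes a double bond, two aromatic carbon-carbon bonds become single bonds and two aromatic carbon-nitrogen bonds become single bonds: this pattern the step shares with the other members of its class, steps that start from one molecule, all from two public data sets, all recomputed alike. In the steps of one class the same bonds change and the same ones share an atom; the members have at most 9 non-hydrogen atoms. The reactant is a five-membered aromatic ring: its four carbons run C8, C7, C9, C1, and the nitrogen stands between C1 and C8. C7 and C9 each bear one hydrogen. The new bond joins the two carbons flanking the nitrogen: C8-C1 forms across the ring. C8-C7 drops to a single bond, C9-C1 drops to a single bond, and C7-C9 rises to a double bond. The product is a fused bicycle in which the new bond is shared by a three-membered ring, made up of C8, C1 and the nitrogen, and a four-membered ring, made up of C8, C7, C9 and C1. C8 now bears the amino group, the nitrogen, C1 and C7, and no hydrogen; C1 bears the nitrogen, C8, C9 and its hydrogen. The reactant has no stereocentre, whereas C8 and C1 are drawn as stereocentres in the product. Gas phase, electronic energies, barriers from the minimum at the reactant end of the path; the geometries come from B3LYP-D3(BJ)/def2-SVP. -1.9 kcal/mol: by so much this step's barrier moves from B3LYP-D3(BJ)/def2-SVP, 92.6 kcal/mol, to ωB97M-V/def2-TZVP, 90.7 kcal/mol. The 60 steps of its class computed alike show -2.7 kcal/mol in the median for that change, eight of ten between -3.5 kcal/mol and -1.8 kcal/mol: this step lies inside that span. What carries over to a next step computed alike is the barrier at B3LYP-D3(BJ)/def2-SVP plus the class's median, with an allowance of 0.9 kcal/mol, as an estimate of the barrier at ωB97M-V/def2-TZVP: eight of ten or more of the counted steps lay inside. Taken as it is, this step's barrier at B3LYP-D3(BJ)/def2-SVP misses the one at ωB97M-V/def2-TZVP by 1.9 kcal/mol; the class's median added gives a sum of 89.9 kcal/mol, 0.8 kcal/mol away: within the allowance. This step is itself among the 60 steps counted.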